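What sits on the reacting atoms of `COC(=O)c1ccc([C:7]([O:2][CH2:1][CH:9]=[CH2:4])=[CH2:6])cc1>>COC(=O)c1ccc([C:7](=[O:2])[CH2:6][CH2:4][CH:9]=[CH2:1])cc1`? C7 bears O2, the methylene end C6 and a benzene ring, and that ring carries a methyl ester group para to C7. O2 is joined to C1, C1 to C9, and C9 to the terminal C4, which makes a plain allyl group with no substituent.

Which bonds must change? C6-C4 forms, O2-C1 breaks, C7-O2 rises to a double bond, C1-C9 rises to a double bond, C6-C7 drops to a single bond and C9-C4 drops to a single bond. The step drawn here, read from left to right, is a Claisen-type [3,3]-sigmatropic rearrangement of an allyl vinyl or allyl aryl ether, sulfide or amine. At the transition state the reacting atoms form a ring of six atoms, in a chair.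

What could be said from the structures alone? The forecaster reasoned that a carbon-oxygen double bond and a carbon-carbon single bond should be strongly favoured over a carbon-oxygen single bond and a carbon-carbon double bond. It thought that conjugation of the ring with the ketone carbonyl would be stronger than conjugation with the enol ether double bond. That conjugation was expected to push the reaction energy further down. The forecaster reasoned that the ester group would ease the bond reorganization a little. It also expected the ring to stabilize the developing carbonyl at C7-O2 in the transition state. The barrier should then lie under that of the unsubstituted allyl vinyl ether.

What has to be known before any number means something? Unless something else is named, an energy here is an electronic energy at ωB97M-V/def2-TZVP on geometries from B3LYP-D3(BJ)/def2-SVP in the gas phase, and a barrier is counted from the reactant at its lowest located minimum. On that convention the calculation arrives at a barrier of 29.2 kcal/mol in electronic energy above the reactant at its lowest located minimum at ωB97M-V/def2-TZVP//B3LYP-D3(BJ)/def2-SVP in the gas phase. The blind forecast of 27.5 kcal/mol for the barrier in electronic energy above the reactant at its lowest located minimum at ωB97M-V/def2-TZVP//B3LYP-D3(BJ)/def2-SVP in the gas phase lies 1.7 kcal/mol under the calculated value and counts as a hit.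

Is the electronic figure the one to quote once the nuclei vibrate? Zero-point energy brings a barrier of 28.4 kcal/mol in electronic energy with zero-point energy above the reactant at its lowest located minimum at ωB97M-V/def2-TZVP//B3LYP-D3(BJ)/def2-SVP in the gas phase. The enthalpy of activation is the enthalpy of the transition state minus that of the reactant, with vibrations and thermal motion included and no entropy term. For this step the enthalpy comes out as a barrier of 27.8 kcal/mol in enthalpy above the reactant at its lowest located minimum at ωB97M-V/def2-TZVP//B3LYP-D3(BJ)/def2-SVP in the gas phase. And free energy? The harmonic treatment brings a barrier of 29.5 kcal/mol in free energy (harmonic, 1 atm) above the reactant at its lowest located minimum at ωB97M-V/def2-TZVP//B3LYP-D3(BJ)/def2-SVP in the gas phase. Going from electronic energy to free energy (harmonic, 1 atm) at B3LYP-D3(BJ)/def2-SVP in the gas phase moves the barrier, counted from the reactant at its lowest located minimum, by 0.3 kcal/mol, which counts as about the same.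

Does the handling of the low modes matter? The Grimme treatment yields a barrier of 29.2 kcal/mol in free energy (low modes after Grimme, 1 atm) above the reactant at its lowest located minimum at ωB97M-V/def2-TZVP//B3LYP-D3(BJ)/def2-SVP in the gas phase. What of the standard state? The change of standard state gives a barrier of 29.5 kcal/mol in free energy (harmonic, 1 M) above the reactant at its lowest located minimum at ωB97M-V/def2-TZVP//B3LYP-D3(BJ)/def2-SVP in the gas phase. With the Grimme treatment it gives a barrier of 29.2 kcal/mol in free energy (low modes after Grimme, 1 M) above the reactant at its lowest located minimum at ωB97M-V/def2-TZVP//B3LYP-D3(BJ)/def2-SVP in the gas phase.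

From where is all this counted? Everything so far starts at the reactant's lowest minimum. The path itself begins at a minimum of its own, and from there the calculation has a barrier of 27.0 kcal/mol in electronic energy above the minimum at the reactant end of the path at ωB97M-V/def2-TZVP//B3LYP-D3(BJ)/def2-SVP in the gas phase.

Where does the step lead? The calculation reports a reaction energy in electronic energy between the separate, relaxed molecules of the two sides at ωB97M-V/def2-TZVP//B3LYP-D3(BJ)/def2-SVP in the gas phase that comes to -19.7 kcal/mol. The blind forecast of -21.0 kcal/mol for the reaction energy in electronic energy between the separate, relaxed molecules of the two sides at ωB97M-V/def2-TZVP//B3LYP-D3(BJ)/def2-SVP in the gas phase lies 1.3 kcal/mol under the calculated value and counts as a hit. The path's ends show a reaction energy in electronic energy between the minima at the two ends of the path at ωB97M-V/def2-TZVP//B3LYP-D3(BJ)/def2-SVP in the gas phase that comes to -21.9 kcal/mol. The same minima show a reaction energy in electronic energy between the minima at the two ends of the path at B3LYP-D3(BJ)/def2-SVP in the gas phase that comes to -21.7 kcal/mol.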